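The forecaster thought first of a cycloaddition in which a four-carbon unsaturated unit adds across a carbon-carbon double bond. The structures as drawn give the frame for that thought. Partner A is `[CH2:4]=[CH:7][C:9](=[CH2:2])C1CC1`, which bears C2, C4, C7 and C9, and partner B is `N#C/[CH:1]=[CH:3]/Cl`, which bears C1 and C3. In partner A the cyclopropyl ring stands on C9, and C2 and C4 are the two methylene ends. In partner B the cyano group stands on C1 and the chlorine atom on C3. C4-C3 forms and C2-C1 forms, so a ring of six carbon atoms closes in the product `N#C[C@H:1]1[CH2:2][C:9](C2CC2)=[CH:7][CH2:4][C@@H:3]1Cl`. In the drawn structures C7-C9 rises to a double bond, while C4-C7, C9-C2 and C3-C1 each drop to a single bond.

The forecaster reasoned that the cyclopropyl group would act as a donor and would raise the filled frontier orbital of its carrier. It reasoned that the cyano group would bring down the empty orbital of the other molecule, and that the chlorine atom would add some withdrawing character. The forecaster concluded that such a pairing should bring the barrier below that of the unsubstituted parent case, and that the endo arrangement should help a little further. On the bond lengths, the forecaster argued that the empty orbital would have its largest lobe on the chlorine-bearing carbon. It reasoned that electron density would flow most strongly into that carbon, so the new bond there should be the shorter one. The new bond to the cyano-bearing carbon was expected to be the longer one. The forecaster judged that the difference would be tempered, since the methylene end thought to carry the larger coefficient would not be the one joined to the chlorine-bearing carbon. As to the position of the saddle point, the forecaster pictured a central transition state, with the four-carbon unit expected to be partly on its way toward the cyclohexene shape.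

The geometry comes before the energy. In the endo transition state the reacting atoms form a ring of six atoms, and the optimised structure has C4-C3 measuring 2.22 Å at the transition state. For this bond, the forecast of 2.14 Å for C4-C3 was 0.08 Å too short, which counts as a hit. The other new bond appears with C2-C1 measuring 2.29 Å. The forecast of 2.31 Å for C2-C1 was 0.02 Å too long, which counts as a hit. Set side by side, C2-C1 at the transition state, 2.29 Å, is longer than C4-C3, 2.22 Å. At the far end, the path arrives at C4-C3 measuring 1.54 Å at the product end of the path and C2-C1 measuring 1.55 Å.

The frontier orbitals of the two molecules come next. The calculation places the HOMO of partner A at -6.2 eV at B3LYP-D3(BJ)/def2-SVP and the LUMO of partner B at -2.0 eV at B3LYP-D3(BJ)/def2-SVP. Between the two possible pairings, the gap from the HOMO of partner B to the LUMO of partner A at B3LYP-D3(BJ)/def2-SVP, 7.0 eV, is larger than the gap from the HOMO of partner A to the LUMO of partner B at B3LYP-D3(BJ)/def2-SVP, 4.3 eV. For the quantities that describe the electrons at the saddle point, the bond orders are of Wiberg's kind, in the IAO basis and the charges are IAO charges, at B3LYP-D3(BJ)/def2-SVP. In charge, partner A has given up 0.14 e of charge at the transition state.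

The height of the saddle point needs a convention: what follows is electronic energy at ωB97X-D/def2-SVP on geometries from B3LYP-D3(BJ)/def2-SVP in the gas phase wherever nothing else is named, with each barrier counted from the separated molecules. At the level of the geometry itself, the partition of the climb is that the 18.9 kcal/mol of electronic energy to distort partner A, the 11.9 kcal/mol of electronic energy to distort partner B and the electronic interaction energy of -18.5 kcal/mol between them add up to the barrier of 12.3 kcal/mol in electronic energy above the separated molecules at B3LYP-D3(BJ)/def2-SVP in the gas phase. The single-point calculation on the same geometry yields a 17.2 kcal/mol barrier in electronic energy above the separated molecules at ωB97X-D/def2-SVP//B3LYP-D3(BJ)/def2-SVP in the gas phase. On this height, the blind forecast of 17.0 kcal/mol for the barrier in electronic energy above the separated molecules at ωB97X-D/def2-SVP//B3LYP-D3(BJ)/def2-SVP in the gas phase was 0.2 kcal/mol too low, which counts as a hit. The product side lies at a reaction energy of -56.5 kcal/mol in electronic energy between the separate, relaxed molecules of the two sides at ωB97X-D/def2-SVP//B3LYP-D3(BJ)/def2-SVP in the gas phase.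

What remains is how far the bonds have come at the saddle point. Among the new bonds, the bond order of C4-C3 at the transition state, 0.37, and that of C2-C1, 0.32, are about the same. The bonds of the old framework show a bond order of 1.32 for C7-C9 at the transition state, a bond order of 1.53 for C4-C7 and a bond order of 1.47 for C9-C2. In terms of progress, the two forming bonds have made 35% of their change in bond order on average. Concerning the position along the path, the blind forecast that the transition state would be central does not hold: this is an early transition state. On the same geometries the more reliable ωB97M-V/def2-TZVP gives this step a barrier of 19.1 kcal/mol and a reaction energy of -50.8 kcal/mol.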